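Let us start with what the forecaster had on the desk, and what it lacked. You get the same view: the structures, the bonds that change, the level, the medium and what was asked. It saw no number of the calculation: no length, no energy, no charge. Here is the reaction as drawn: `CC(=O)OC[C:6]([C:7](C)=[CH2:5])=[N+:2]=[N-:8]>>CC(=O)OC[C:6]1=[C:7](C)[CH2:5][N:8]=[N:2]1`.

What can you read off it? Follow the chain of five atoms from C5 through C7, C6 and N2 to N8. C5 is a terminal methylene carbon, double-bonded to C7 in the reactant. C7 carries a methyl group. C6 carries the acetoxymethyl group and the diazo unit, with a formal plus on N2 and a formal minus on N8. One bond forms, C5-N8, and it closes a five-membered ring. In the product C7-C6 rises to a double bond, C5-C7 and C6-N2 drop to single bonds, and C5 is a saturated methylene. The step drawn here, read from left to right, is a 1,5-electrocyclisation of a vinyldiazo compound to a 3H-pyrazole.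

How would you reason from there with no computer at hand? The forecaster expected the chain to need a coiled arrangement that would bring N8 over C5. The forecaster reasoned that the main cost would lie in bending the diazo unit and in pyramidalizing C5. The forecaster thought the methyl group on C7 would have a weak influence. It reasoned that the acetoxymethyl group on C6 would stabilise the reactant a little and should raise the barrier a little. And the transition state? The forecaster expected a C5-N8 distance that would lie within bonding range and stay well above the final single bond. The forecaster judged that the transition state would be central, with the ring geometry reorganised to a middle point.

Now you turn to the calculation. Barriers are counted from the minimum at the reactant end of the path; unless something else is named they are given in electronic energy, in the gas phase, at PBE0-D3(BJ)/def2-TZVP//B3LYP-D3(BJ)/def2-SVP.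

How high is the climb? The calculation gives a 22.9 kcal/mol barrier in electronic energy above the minimum at the reactant end of the path at PBE0-D3(BJ)/def2-TZVP//B3LYP-D3(BJ)/def2-SVP in the gas phase. The blind forecast of 23.0 kcal/mol for the barrier in electronic energy above the minimum at the reactant end of the path at PBE0-D3(BJ)/def2-TZVP//B3LYP-D3(BJ)/def2-SVP in the gas phase came out 0.1 kcal/mol too high, which counts as a hit. And the two ends of the path? Next comes a reaction energy in electronic energy between the minima at the two ends of the path at PBE0-D3(BJ)/def2-TZVP//B3LYP-D3(BJ)/def2-SVP in the gas phase that comes to -15.7 kcal/mol.

What kind of saddle point is this? The optimised structure has a single imaginary frequency of 509i cm-1, and the path runs in one stage.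

Now the new bond. The geometry has C5-N8 at 2.20 Å at the transition state. The forecast of 2.15 Å for C5-N8 came out 0.05 Å too short, which counts as a hit. The ring closes with C5-N8 at 1.47 Å at the product end of the path.

Charges are IAO charges and bond orders are Wiberg bond orders in the IAO basis, at B3LYP-D3(BJ)/def2-SVP. Take the two atoms of the new bond. The carbon end has -0.34 e on C5 at the reactant end of the path and -0.35 e on C5 at the transition state. The nitrogen end has -0.11 e on N8 at the reactant end of the path and -0.09 e on N8 at the transition state.

How far have the bonds come at the saddle point? The new bond comes in with C5-N8 with a bond order of 0.44, and C5-N8 has made 39% of its change in bond order. Along the carbon chain stand C7-C6 with a bond order of 1.35 and C5-C7 with a bond order of 1.44, and the nitrogen pair shows N2-N8 with a bond order of 2.11. The blind forecast that the transition state would be central does not hold: the transition state is early.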